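A: Here is the step as drawn: `c1ccc([C:7](/[CH:8]=[CH:3]/c2c(OC(c3c(oc4c(c3)cccc4)=O)=O)cccc2)=O)cc1.C([S-:1])CO>>[C:7](/c1ccccc1)([O-])=[CH:8]/[C@@H:3]([S:1]CCO)c1c(OC(=O)c2cc3ccccc3oc2=O)cccc1`. The forecaster thought at once that the soft sulfur anion would attack C3 and that the charge would flow through C8 and C7 onto the ketone oxygen.

B: What did it have to go on?

A: The forecaster saw the structures, the bonds that change, the method and the questions, and no number.

B: What speaks for an easy attack?

A: In the gas phase the forecaster expected a bare anion, a strong nucleophile and a good acceptor. It reasoned that the benzoyl group at C7 would delocalise the developing charge. It reasoned too that the ester on the ortho oxygen of the ring at C3 would slightly raise the electrophilicity of C3.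

B: And what speaks against it?

A: The forecaster expected the aryl ring on C3 to lose its conjugation with the alkene at a small cost. It pictured the thiolate resting against polarised hydrogens and the electron-poor coumarin ester part, with the hydroxyl tied to the sulfur. It reasoned that leaving this resting place would cost some of that stabilisation. It concluded that the barrier would not vanish.

B: And the new bond?

A: The forecaster expected an easy addition with a long, polarisable sulfur partner. It judged that C3-S1 at the saddle point would remain clearly longer than in the product.

B: What does the calculation say?

A: As drawn, the step is a conjugate addition of a thiolate to an unsaturated carbonyl compound. The source of the geometries and energies is OrbMol v2, which is a neural network potential. The potential imitates ωB97M-V/def2-TZVPD. Geometries and energies both include a correction from a small network taught on like steps at the potential's target DFT level. Gas-phase electronic energy is meant, measured from the two partners' complex.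

B: How high is the climb?

A: This step has a 2.3 kcal/mol barrier. The blind guess of 8.0 kcal/mol for the barrier lay 5.7 kcal/mol too high. Only one starting arrangement and conformer of the partners was followed.

B: What is its energy balance?

A: The calculation adds a reaction energy of -3.2 kcal/mol, between the minima at either end.

B: What about the bonds at the saddle point?

A: GFN2-xTB gave the Wiberg bond orders and the charges. The saddle point shows a C3-S1 bond order of 0.32 in the transition structure, a C8-C3 bond order of 1.50 and a C7-C8 bond order of 1.21.

B: And the two partners?

A: The substrate has taken up electron density at the transition state, and the hydroxyethanethiolate has given up electron density at the transition state.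

B: And C3-S1 itself?

A: The optimised geometry gives C3-S1 measuring 1.88 Å at the product end, and the saddle point has a C3-S1 separation of 2.43 Å in the transition structure. The guess of 2.45 Å for C3-S1 was 0.02 Å too long. A hydrogen bond that is not drawn joins a hydroxyl hydrogen to a carbonyl oxygen far from the reacting atoms at all three points. In one direction, forward or back, the barrier is near the method's error. The saddle point lies below the separated partners.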